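At the reactant end of the path, before any bond has started to change, the two molecules are those on the left of the drawn reaction, `c1ccc([N+:8](=[NH:2])[NH-:4])cc1.C[C:5]#[C:9]C>>C[C:5]1=[C:9](C)[NH:4][N:8](c2ccccc2)[NH:2]1`. The step drawn here, read from left to right, is a 1,3-dipolar cycloaddition of an azimine to an alkyne. The azimine `c1ccc([N+:8](=[NH:2])[NH-:4])cc1` is a chain of three nitrogen atoms, N2, N8 and N4. N8 stands in the middle of the chain and carries a formal positive charge and a phenyl group. N4, at one end, carries a formal negative charge and one hydrogen. N2, at the other end, carries one hydrogen and is drawn with a double bond to N8, while N8-N4 is drawn as a single bond. The molecule as a whole is neutral. The alkyne `C[C:5]#[C:9]C` is a chain of four carbons whose two inner atoms, C5 and C9, are joined by a triple bond, and each of these carries one methyl group. The two ends of the alkyne are alike as drawn, whereas the two ends of the azimine differ in their drawn bonds and formal charges.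

The labels of the product `C[C:5]1=[C:9](C)[NH:4][N:8](c2ccccc2)[NH:2]1` show what has to happen. N2 is bonded to C5 there, and N4 to C9. Two bonds form in this step, N2-C5 and N4-C9, and neither partner loses an atom. N2-N8 drops to a single bond, and C5-C9 drops to a double bond. N8-N4 is drawn as a single bond at both ends of the step. The formal charges on N8 and N4 are absent from the product, where N8 has three single bonds: to N2, to N4 and to the phenyl group. The product contains a ring of five atoms, N2, N8, N4, C9 and C5, with C5-C9 as its one double bond. The phenyl ring on N8 keeps its six carbons, and none of its bonds stands among those that change. At the reacting atoms, then, N2 and N4 each bear one hydrogen, C5 and C9 each bear one methyl group, and the phenyl group sits on N8, next to both N2 and N4. At the saddle point these reacting atoms form a ring of five atoms.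

Energies are electronic, at B3LYP-D3(BJ)/def2-SVP in the gas phase, counted from the complex of the two partners; how far a bond has come means the share made of its change in Wiberg bond order between the path's two ends. This step's barrier is 20.1 kcal/mol and its reaction energy -38.7 kcal/mol. The saddle point has N2-C5 at 2.15 Å (bond order 0.35) and N4-C9 at 2.12 Å (bond order 0.35). There the two forming bonds have come 34% of their way on the mean; in its class, 158 steps computed alike, the median is 30% and eight of ten lie between 28% and 32%: this step lies over the upper end of that span. Halved at the median of their reaction energies, -51.5 kcal/mol, these steps show a median of 29% at the saddle points of the more downhill half and of 30% in the other half: within a point of each other: in this class the two halves do not part; this step is of the less downhill half. Three classes, computed alike and ordered by their median reaction energies, each with that median and, behind it, the median of how far the bonds have come at its saddle points: this step's class, 158 steps: -51.5 kcal/mol, 30%; a transfer of two hydrogens from formic acid to an imine, drawn as one step, 37 steps: -17.3 kcal/mol, 50%; a four-electron ring opening of a 1-azetine, 284 steps: -6.2 kcal/mol, 46%. In this step's class the bonds have come within 2 points of the class's median in eight of ten or more of the steps: so much to allow for on a next step of the class.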